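`CC/[C:7](C)=[S+:5]/[O-:4].FC(F)(F)[C:8]#[CH:2]`

Where on its path from the reactants to the product does the saddle point of this step lie, and where does that place the step among the others of its class?

The ring of atoms in which the bonds change, five atoms at the saddle point, is C7, S5, O4, C2 and C8 of the step `CC/[C:7](C)=[S+:5]/[O-:4].FC(F)(F)[C:8]#[CH:2]>>CC[C@:7]1(C)[S:5][O:4][CH:2]=[C:8]1C(F)(F)F`. As drawn, from left to right, this step is a 1,3-dipolar cycloaddition of a sulfine (a thiocarbonyl oxide) to an alkyne.

The sulfine is `CC/[C:7](C)=[S+:5]/[O-:4]`. Its three-atom unit runs C7, S5, O4: C7 is double-bonded to S5, and S5 is singly bonded to O4, with a formal positive charge on S5 and a formal negative charge on O4. The two ends of this unit are C7 and O4, and S5 stands in the middle. C7 carries a methyl group and an ethyl group and bears no hydrogen. The alkyne is `[CH:2]#[C:8]C(F)(F)F`, and its triple bond is C8-C2. C2 is the terminal carbon and carries one hydrogen. C8 is the internal carbon and carries the trifluoromethyl group.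

Two bonds form. C7-C8 forms between the sulfine carbon with its methyl and ethyl groups and the alkyne carbon with the trifluoromethyl group. O4-C2 forms between the sulfine oxygen and the alkyne carbon with the hydrogen. In the same step C7-S5 drops to a single bond and C8-C2 drops to a double bond.

The product is `CC[C@:7]1(C)[S:5][O:4][CH:2]=[C:8]1C(F)(F)F`. Its ring runs from C7 through S5, O4, C2 and C8 and back to C7. Every atom of the two reactants stands in this product, which carries no formal charge. C7 now bears four different groups, namely the methyl group, the ethyl group, S5 and C8, and it is drawn with a defined configuration. C8, with its trifluoromethyl group, is bonded directly to C7 and doubly bonded to C2. C2 keeps its hydrogen and is bonded to O4, and O4 in turn is bonded to S5.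

Counted from the complex of the two partners, the energies are electronic, at B3LYP-D3(BJ)/def2-SVP in the gas phase; how far a bond has come is measured by the share made of its change in Wiberg bond order from end to end of the path. The step has a barrier of 17.3 kcal/mol and a reaction energy of -59.7 kcal/mol. At the saddle point C7-C8 measures 2.41 Å (bond order 0.25) and O4-C2 measures 1.98 Å (bond order 0.38). The 405 steps of its class, computed alike, have a median of 30% for how far the two forming bonds have come at the saddle point, and eight of ten lie between 28% and 31%; here it is 29% on the mean: this step lies at the lower edge of that span, within a point of its end. Of these steps the half with a reaction energy of -57.5 kcal/mol or under has its saddle points at a median of 29%, the other half at 30%: within a point of each other: in this class the two halves do not part; this step is of the more downhill half. Taken class by class, 87 classes computed alike: the classes' saddle points lie at a median of 27% in the third with the most downhill median reaction energies (-107.9 kcal/mol to -31.5 kcal/mol), 39% in the middle third, 51% in the third at the uphill end (-9.5 kcal/mol to +39.7 kcal/mol); this step's class, at -57.5 kcal/mol, belongs to the first third; for related steps textbooks know this direction, the more downhill the earlier the saddle point, as the Hammond postulate. Within 2 points of the median of this step's class: there lie eight of ten or more of its steps, and so much a next step of the class has to allow for. Oxidised sulfur needs a larger basis than def2-SVP. With the geometries unchanged, a better level, ωB97M-V/def2-TZVP, gives this step a barrier of 24.4 kcal/mol and a reaction energy of -50.8 kcal/mol. At ωB97M-V/def2-TZVP the median reaction energy for this step's class would be about -50 kcal/mol in place of -57.5 kcal/mol.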